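Take this reaction as drawn, and look at which groups sit on and next to its reacting atoms: `Clc1ccc([C:7]2=[CH:3][CH2:6][CH:5]=[CH:8][CH2:11]2)cc1>>Clc1ccc(-[c:7]2[cH:3][cH:6][cH:5][cH:8][cH:11]2)cc1.[H][H]`. The step drawn here, read from left to right, is a loss of dihydrogen from a cyclohexa-1,4-diene to an arene.

What do you see on the left? One reacting six-membered carbon ring. It runs C7, C3, C6, C5, C8, C11 and back to C7, with its double bonds at C3-C7 and C8-C5. The two methylene carbons are C6 and C11, and they stand across the ring from each other. C6 holds H6 and a second hydrogen; C11 holds H11 and a second hydrogen.

Which groups flank them? C6 sits between C3 and C5, each a double-bond carbon with one hydrogen. C11 sits between C8, which bears one hydrogen, and C7, which bears the ring's one substituent, a chlorophenyl group. So that group stands directly next to C11, with C3 between it and C6. And where is the chlorine? It is para to the bond that joins this phenyl ring to C7.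

Now, what has to change? H6-C6 breaks and C11-H11 breaks, and H6-H11 forms. Within the ring, C6-C3, C6-C5, C7-C11 and C11-C8 gain double-bond character, while C3-C7 and C8-C5 drop from drawn double bonds to ring bonds of the arene.

What is new on the right? A benzene ring stands where the diene ring stood, with one hydrogen each on C6 and C11, and it is joined at C7 to the chlorophenyl ring. Beside it is a molecule of dihydrogen.

On geometries from B3LYP-D3(BJ)/def2-SVP throughout: electronic energies in the gas phase, with barriers from the reactant at its lowest located minimum. At B3LYP/def2-SVP this step's barrier is 48.3 kcal/mol, at B3LYP-D3(BJ)/def2-SVP 46.0 kcal/mol: a move by -2.3 kcal/mol. That move has a median of -2.3 kcal/mol in its class (73 steps computed alike) and runs from -2.5 kcal/mol to -1.8 kcal/mol in eight of ten: this step lies inside that span. The barrier at B3LYP/def2-SVP with the class's median added came within 0.5 kcal/mol of the barrier at B3LYP-D3(BJ)/def2-SVP in eight of ten or more of these steps: allow for as much on a next step of the class. For this step the sum is 46.0 kcal/mol and the barrier at B3LYP-D3(BJ)/def2-SVP 46.0 kcal/mol: 0.0 kcal/mol apart, within the allowance.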